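What can be read off the drawings before any number is asked for? In the amino member, `C[C:5](C)=[C:6](N)/[N:1]=[CH:3]\C`, two methyl groups sit on C5, a methyl group and a hydrogen sit on C3, and the amino group sits on C6. N1 carries nothing beyond its two neighbours in the chain. The hydroxy member, `C[C:5](C)=[C:6](O)/[N:1]=[CH:3]\C`, has a hydroxy group on C6 and is the same everywhere else. The products are `CC1N=C(N)C1(C)C` and `CC1N=C(O)C1(C)C`, each a four-membered ring.

Which bonds have to change? C5-C3 forms. C6-C5 drops to a single bond, C6-N1 rises to a double bond, and C3-N1 drops to a single bond. The varied group stands on C6, an atom that takes part in two of the bonds whose order changes, and it is the direct neighbour of C5, one of the two atoms that gain the new bond.

What would one say from the drawings alone? The forecaster pictured C5 as the attacking end and C3 as the receiving end of the new bond. It reasoned that the lone pair of the group on C6 would feed electron density to C5. The forecaster judged the amino group to be the stronger donor, so it expected the saddle point of the amino member to be stabilised more. It reasoned further that the amino product should have the more stabilised arrangement around C6, and that part of this would be felt at the saddle point. The forecaster therefore expected the amino member to have the lower barrier. It thought the gap would stay limited, since the group is not on an atom of the new bond and the cost of ring closure should be shared by both.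

To test this, an energy convention has to be fixed: what follows is electronic energy at B3LYP-D3/TZVP in the gas phase wherever nothing else is named, with each barrier counted from the reactant as the data set optimised it on its own. The energies are the RGD1 data set's own, at B3LYP-D3/TZVP; the set assigned each saddle point to its reaction with a trained classifier and reports no path followed from any of them at a DFT level; bond orders and charges are ours, at B3LYP-D3(BJ)/def2-SVP on the data set's geometries. On which member comes first: the blind forecast that the amino member would have the lower barrier does not hold: the barrier in electronic energy at B3LYP-D3/TZVP in the gas phase (above the reactant as the data set optimised it on its own) for the hydroxy member, 36.4 kcal/mol, is lower than that for the amino member, 37.7 kcal/mol. The difference is the next thing to know, and the barrier in electronic energy at B3LYP-D3/TZVP in the gas phase (above the reactant as the data set optimised it on its own) of the hydroxy member lies 1.3 kcal/mol below that of the amino member. As for its size, the blind forecast of 2.5 kcal/mol for the gap by which the amino member would lie below the other, both barriers taken in electronic energy at B3LYP-D3/TZVP in the gas phase (above the reactant as the data set optimised it on its own), came out 3.8 kcal/mol too large.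

What has to be known about the two saddle points? One convention is needed beforehand: charges are IAO charges and bond orders are Wiberg bond orders in the IAO basis, at B3LYP-D3(BJ)/def2-SVP on the data set's geometries. The bond to ask about is C5-C3, with the charges on its two atoms, and the calculation finds that the two members are about the same in the C5-C3 distance, the charge on C5 and the charge on C3, all at the transition state. On the position of each saddle point between its two sides, the transition state is central in both members. What remains is the energy of the ring against the open chain, where the reaction energy in electronic energy at B3LYP-D3/TZVP in the gas phase (between the molecules of the two sides, each as the data set optimised it on its own) for the hydroxy member, -4.5 kcal/mol, is lower than that for the amino member, -1.6 kcal/mol. At this level and by this measure, the forecaster's guess that the amino product would be the more stabilised does not hold.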